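Study notes on one step of an allylboron compound: `C[B:8](C)[CH2:7]/[CH:4]=[CH:3]/c1cccc(C#N)c1>>C[B:8](C)[C@H:3](c1cccc(C#N)c1)[CH:4]=[CH2:7]`.

The forecaster pictured a bridge at the sight of these structures, with boron reaching across both ends of the three-carbon unit. It pictured the empty orbital of boron overlapping with the pi system of that unit.

Before going on, here is what the drawing itself says. In the reactant B8 carries two methyl groups and is bonded to C7. C7 is a primary carbon attached to C4, and C4 is double-bonded to C3. C3 bears the benzene ring, and the ring has a cyano group meta to that attachment. In the product B8 is bonded to C3, a secondary benzylic carbon that also holds a hydrogen, the ring and C4. C4 and C7 make up a terminal vinyl group. So B8-C3 forms and B8-C7 breaks. C7-C4 rises to a double bond, and C4-C3 drops to a single bond. One molecule goes to one molecule, with no other reagent in the drawing.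

The step drawn here, read from left to right, is a 1,3-borotropic shift of an allylboron compound.

The forecaster reasoned that the two methyl groups would leave the empty orbital on boron available, which should help the migration along. It reasoned that conjugation between the ring and the double bond would be lost on the way to the product. It thought that boron would sit less comfortably on a secondary benzylic carbon than on a primary one. The forecaster concluded that the step should be uphill. It expected that bias to push the barrier up. The forecaster argued that an uphill step should shift the transition state toward the product side. That would mean a new bond to C3 already well developed and an old bond to C7 appreciably stretched. The forecaster expected the two boron-carbon distances to lie close to each other in a slightly asymmetric bridge, and it expected the forming one to be a little shorter. The forecaster concluded that the transition state would be late.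

Energies next. The level is PBE0-D3(BJ)/def2-TZVP//B3LYP-D3(BJ)/def2-SVP in the gas phase and the energies are given in electronic energy, unless something else is named; a barrier is counted from the reactant at its lowest located minimum. Across the whole step the calculation arrives at a reaction energy in electronic energy between the separate, relaxed molecules of the two sides at PBE0-D3(BJ)/def2-TZVP//B3LYP-D3(BJ)/def2-SVP in the gas phase that comes to 5.7 kcal/mol. How high is the pass between the two sides? The top of the path stands at a 12.1 kcal/mol barrier in electronic energy above the reactant at its lowest located minimum at PBE0-D3(BJ)/def2-TZVP//B3LYP-D3(BJ)/def2-SVP in the gas phase. The blind forecast of 19.0 kcal/mol for the barrier in electronic energy above the reactant at its lowest located minimum at PBE0-D3(BJ)/def2-TZVP//B3LYP-D3(BJ)/def2-SVP in the gas phase was 6.9 kcal/mol too high. The path has a single stage.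

Now the geometry, taking the breaking bond and then the forming one. The reactant has B8-C7 at 1.59 Å at the reactant end of the path. The optimised structure of the transition state has B8-C7 at 1.95 Å at the transition state. The forecast of 2.22 Å for B8-C7 was 0.27 Å too long. On the side of the new bond the same structure has B8-C3 at 1.77 Å. The forecast of 2.10 Å for B8-C3 was 0.33 Å too long. The product has B8-C3 at 1.60 Å at the product end of the path.

Bond orders and charges come next, for the same structure. By bond order is meant the Wiberg bond order in the IAO basis, by charge the IAO charge, at B3LYP-D3(BJ)/def2-SVP. The two boron-carbon contacts carry a bond order of 0.61 for B8-C3 at the transition state and a bond order of 0.48 for B8-C7. Along the carbon chain sit a bond order of 1.38 for C7-C4 and a bond order of 1.16 for C4-C3. Charges are best read in pairs, and boron comes as B8 with a charge of 0.36 e at the reactant end of the path and B8 with a charge of 0.21 e at the transition state. The carbon that boron leaves comes as C7 with a charge of -0.38 e at the reactant end of the path and C7 with a charge of -0.29 e at the transition state. The carbon that boron reaches comes as C3 with a charge of -0.16 e at the reactant end of the path and C3 with a charge of -0.19 e at the transition state.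

How far has the change got at this point? B8-C3 has covered 66% of the way to its product bond order, and B8-C7 has covered 53% of the way to its product bond order. The two forming and breaking bonds have made 59% of their change in bond order on average. The blind forecast that the transition state would be late does not hold: this is a central transition state.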